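Let us begin with what the board shows. In the pyridine `Cc1cc(F)c[n:3]c1`, N3 has a ring carbon bearing hydrogen on either side, and the fluorine and the methyl group each sit one carbon further out. In the peracid `Clc1ccc([C:7](=[O:2])[O:8][OH:6])cc1`, C7 carries O2 and O8, O8 is joined to O6, and O6 carries H6; the aryl ring on C7 has a chlorine para to it. On the other side of the arrow we draw `Cc1cc(F)c[n+:3]([O-:6])c1` and `Clc1ccc([C:7]([OH:2])=[O:8])cc1`. There N3 carries O6, with a formal plus on N3 and a formal minus on O6, and the former H6 sits on O2. As drawn, from left to right, this step is an oxidation of a pyridine at nitrogen to its N-oxide by a peracid.

Reading the two sides against each other, two bonds form, N3-O6 and H6-O2, and two break, O6-H6 and O6-O8. As drawn, O8-C7 rises to a double bond and C7-O2 drops to a single bond.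

From these structures the forecaster pictured N3 attacking O6 along the axis of O6-O8. The forecaster reasoned that all the bond changes would belong to one coupled event through one saddle. The forecaster argued that the motion of the heavy atoms would define the reaction coordinate, while the light proton H6 should wait for O2 to gain basicity. O6-O8 should therefore change earlier than H6-O2, with H6 hopping only past the transition state region. That would make a path in two stages. The forecaster judged that the methyl group, the fluorine and the chlorine would roughly cancel in their effects on the barrier. It concluded that the transition state would be central, with N3-O6 partly formed and O6-O8 partly stretched.

Now we turn to the calculation. Here the level is B3LYP-D3(BJ)/def2-SVP in the gas phase, energies are told in electronic energy and a barrier is measured from the complex of the two partners, save where something else is named. Bond orders are Wiberg bond orders in the IAO basis and charges are IAO charges.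

Where does the transition state lie? 44% of the stretch of the path in which the bonds change lies before the transition state. At the top we keep our eyes on N3, O6 and H6: 44% into the stretch of the path in which the bonds change, the electronic energy at B3LYP-D3(BJ)/def2-SVP in the gas phase stands at 24.9 kcal/mol above the complex of the two partners; N3-O6 is 1.81 Å long (bond order 0.49), H6-O2 is 1.60 Å long (0.17), O6-H6 is 1.02 Å long (0.69), O6-O8 is 1.88 Å long (0.45). The climb comes out as a barrier that comes to 30.1 kcal/mol in electronic energy above the complex of the two partners at ωB97M-V/def2-TZVP//B3LYP-D3(BJ)/def2-SVP in the gas phase. The path itself has a barrier that comes to 24.9 kcal/mol in electronic energy above the complex of the two partners at B3LYP-D3(BJ)/def2-SVP in the gas phase. The blind forecast of 18.0 kcal/mol for the barrier in electronic energy above the complex of the two partners at B3LYP-D3(BJ)/def2-SVP in the gas phase turned out 6.9 kcal/mol too low. Now the position of the saddle: the blind forecast that the transition state would be central does not hold: the four forming and breaking bonds have made 29% of their change in bond order at the transition state, on average: by that measure (under 40% early, over 60% late) it is early; where it lies on the way, in per cent of the stretch, is another measure.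

Do the bonds change together or one after the other? The blind forecast that O6-O8 would change before H6-O2 along the path holds: along the path H6-O2 lags behind O6-O8. O6-O8 has made half of its change by 40% of the stretch of the path in which the bonds change, and H6-O2 has made half of its change by 83% of that stretch. And the shape of the path? The blind forecast that the path would run in two stages does not hold: the path has a single stage.

Next we watch H6 between O6 and O2: 99% into the stretch of the path in which the bonds change, the electronic energy at B3LYP-D3(BJ)/def2-SVP in the gas phase stands at 5.4 kcal/mol below the complex of the two partners; N3-O6 is 1.37 Å long (bond order 1.13), H6-O2 is 1.07 Å long (0.63), O6-H6 is 1.48 Å long (0.22), O6-O8 is 2.30 Å long (0.02). At 99% of that stretch the path is not yet at its end: the energy there lies 26.3 kcal/mol above the minimum at the product end of the path. The step comes with a -31.7 kcal/mol reaction energy in electronic energy between the minima at the two ends of the path at B3LYP-D3(BJ)/def2-SVP in the gas phase.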